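`C[SiH:7](C)[CH2:9]/[CH:3]=[CH:6]/C(F)(F)F`

At the reactant end of the path, the silicon atom Si7 carries two methyl groups and a hydrogen, and its fourth bond goes to the methylene carbon C9. C9 is bonded to C3, C3 is double-bonded to C6, and C6 bears the trifluoromethyl group and a hydrogen. The step as drawn is `C[SiH:7](C)[CH2:9]/[CH:3]=[CH:6]/C(F)(F)F>>C[SiH:7](C)[C@H:6](C(F)(F)F)[CH:3]=[CH2:9]`. The step drawn here, read from left to right, is a 1,3-silyl shift of an allylsilane. Read from the two structures, Si7-C6 forms and Si7-C9 breaks. In the same step C3-C6 drops to a single bond and C9-C3 rises to a double bond. The three carbons C9, C3 and C6 form the chain across which the silicon atom moves. C6 and C9 are the two ends of that chain, and C3 stands in its middle. On the right-hand side C6 holds silicon, the trifluoromethyl group, a hydrogen and C3, and C9 is the terminal methylene end of the new double bond. Si7 keeps both methyl groups and its hydrogen on both sides of the arrow, so of its four bonds one changes partner. The trifluoromethyl group stays on C6 on both sides.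

To follow the path, two conventions are needed. Barriers are counted from the minimum at the reactant end of the path; unless something else is named they are given in electronic energy, in the gas phase, at B3LYP-D3(BJ)/def2-SVP. The bond orders are of Wiberg's kind, in the IAO basis. The two bonds to follow are Si7-C9 and Si7-C6, both at the silicon atom. In the calculation, 3% into the stretch of the path in which the bonds change, the electronic energy at B3LYP-D3(BJ)/def2-SVP in the gas phase stands at 23.4 kcal/mol above the minimum at the reactant end of the path; Si7-C6 is 2.90 Å long (bond order 0.03), Si7-C9 is 1.96 Å long (0.75).

Where does the transition state lie, and how do Si7-C6 and Si7-C9 stand there? The transition state comes at 53% of the stretch of the path in which the bonds change. At Si7, 53% into the stretch of the path in which the bonds change, the electronic energy at B3LYP-D3(BJ)/def2-SVP in the gas phase stands at 48.8 kcal/mol above the minimum at the reactant end of the path; Si7-C6 is 2.41 Å long (bond order 0.22), Si7-C9 is 2.40 Å long (0.22). How far along are the two bonds at the transition state? The two forming and breaking bonds have made 51% of their change in bond order at the transition state, on average: by that measure (under 40% early, over 60% late) it is central; where it lies on the way, in per cent of the stretch, is another measure. How high is the transition state? The step carries a 48.8 kcal/mol barrier in electronic energy above the minimum at the reactant end of the path at B3LYP-D3(BJ)/def2-SVP in the gas phase. Beside that stands a 47.4 kcal/mol barrier in electronic energy above the minimum at the reactant end of the path at ωB97M-V/def2-TZVP//B3LYP-D3(BJ)/def2-SVP in the gas phase.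

Do Si7-C6 and Si7-C9 change together, or one after the other? Along the path Si7-C6 lags behind Si7-C9. Taken bond by bond, Si7-C9 is half changed at 38% of the stretch of the path in which the bonds change, and Si7-C6 is half changed at 67% of that stretch. For the whole profile, the path has a single stage.

At 53% of the stretch of the path in which the bonds change the path is not yet at its end: the energy there lies 48.4 kcal/mol above the minimum at the product end of the path. The step carries a 0.4 kcal/mol reaction energy in electronic energy between the minima at the two ends of the path at B3LYP-D3(BJ)/def2-SVP in the gas phase.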